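A: The forecaster had the drawn structures, the list of bonds that change, the level of theory and the medium. It had no number from the calculation, neither an energy nor a distance.

B: Then show me what it had.

A: The step as drawn is `O=[c:7]1[o:9][n:2][c:1](-[c:8]2cc(F)cc(F)c2)[o:4]1>>O=[C:7]=[O:9].Fc1cc(F)c[c:8]([N:2]=[C:1]=[O:4])c1`.

B: What is the ring?

A: A five-membered ring of C7, O9, N2, C1 and O4, closed by the bond from O4 back to C7. C7 carries an oxygen outside the ring. C1 carries the aryl group through C8, and that aryl ring has two fluorine atoms, each meta to C8.

B: Name the class.

A: As drawn, from left to right, this step is a loss of carbon dioxide from a dioxazolone to an isocyanate (the Lossen type).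

B: Which bonds change as drawn?

A: One bond forms, C8-N2. Three break: C8-C1, N2-O9 and C7-O4. The fragment with C7, O9 and the outer oxygen leaves as carbon dioxide. C8, N2, C1 and O4 stay in one molecule, the isocyanate, with the aryl group now on N2.

B: Where did the forecaster begin?

A: The forecaster reasoned that the weak bond N2-O9 would be the trigger. It reasoned that N2 would be left as a nitrene if the aryl group stayed on C1. The forecaster concluded that C8 would have to slide from C1 onto N2. It expected the cleavage of N2-O9 to lead and the migration of the aryl group to lag.

B: What geometry came from that?

A: The forecaster pictured a ring largely opened at the saddle point. It expected C8-C1 to be stretched only mildly and C8-N2 to be still long. The forecaster concluded that the transition state would be early. It guessed a distance for each of those two bonds.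

B: And the height of the climb?

A: The forecaster argued that the two fluorine atoms would make the aryl group a poorer migrating group, and that this would raise the barrier somewhat. The forecaster inferred its figure from such rings being stable at room temperature yet decomposing on moderate heating.

B: Take the migrating bond, then. What does the calculation have for it?

A: The path sets out with C8-C1 at 1.46 Å at the reactant end of the path. Next comes C8-C1 at 1.53 Å at the transition state. The forecast of 1.62 Å for C8-C1 came out 0.09 Å too long, which counts as a hit.

B: And the new bond?

A: In the optimised structure of the saddle point we find C8-N2 at 2.16 Å. The forecast of 2.20 Å for C8-N2 came out 0.04 Å too long, which counts as a hit.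

B: How high is the climb?

A: Energies are given in electronic energy with zero-point energy at ωB97M-V/def2-TZVP//B3LYP-D3(BJ)/def2-SVP in the gas phase, unless something else is named, and a barrier is counted from the reactant at its lowest located minimum. Overall the step carries a -41.8 kcal/mol reaction energy in electronic energy with zero-point energy between the separate, relaxed molecules of the two sides at ωB97M-V/def2-TZVP//B3LYP-D3(BJ)/def2-SVP in the gas phase. To get there the ring has to pass a barrier in electronic energy with zero-point energy above the reactant at its lowest located minimum at ωB97M-V/def2-TZVP//B3LYP-D3(BJ)/def2-SVP in the gas phase that comes to 41.9 kcal/mol. The blind forecast of 31.0 kcal/mol for the barrier in electronic energy with zero-point energy above the reactant at its lowest located minimum at ωB97M-V/def2-TZVP//B3LYP-D3(BJ)/def2-SVP in the gas phase came out 10.9 kcal/mol too low.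

B: Now the look of the saddle point.

A: By bond order is meant the Wiberg bond order in the IAO basis, by charge the IAO charge, at B3LYP-D3(BJ)/def2-SVP. The two ring bonds set out with N2-O9 at 1.40 Å at the reactant end of the path and C7-O4 at 1.38 Å. Then come N2-O9 at 1.92 Å at the transition state and C7-O4 at 2.21 Å. Their bond orders there are N2-O9 with a bond order of 0.35 and C7-O4 with a bond order of 0.16.

B: What of the bonds that remain in the products?

A: They carry C1-O4 with a bond order of 1.53 at the transition state and O9-C7 with a bond order of 1.69. On O4 the calculation has a charge of -0.30 e on O4 at the reactant end of the path and then a charge of -0.47 e on O4 at the transition state.

B: How far has each changing bond come?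

A: C7-O4 has made 84% of its change in bond order, and N2-O9 has made 65% of its change in bond order. C8-C1 has made 20% of its change in bond order, and C8-N2 has made 13% of its change in bond order.

B: And across all four?

A: The four forming and breaking bonds have made 46% of their change in bond order on average, with a synchronicity of 0.58 at the transition state. The path has a single stage. The blind forecast that the transition state would be early does not hold: the saddle point is central.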